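`C/[N:1]=[N+:3](\C)[N-:8]c1ccc(Br)cc1.Br[C:5]#[CH:7]`

Five atoms make up the ring in which the bonds change: N1, N3 and N8 of the nitrogen chain and C5 and C7 of the alkyne in `C/[N:1]=[N+:3](\C)[N-:8]c1ccc(Br)cc1.Br[C:5]#[CH:7]>>C[N:1]1[N:3](C)[N:8](c2ccc(Br)cc2)[CH:7]=[C:5]1Br`. One molecule is an azimine, an open chain of three nitrogens. Its end atom N1 carries a methyl group and is double-bonded to the middle atom N3, which carries another methyl group and a formal positive charge. The other end atom, N8, carries a formal negative charge and a para-bromophenyl group. The other molecule is bromoacetylene, an alkyne of two carbons: C5 carries the bromine and C7 carries the one hydrogen. Two new bonds form in this step: N1-C5 joins the methyl-bearing end of the chain to the bromine-bearing carbon, and N8-C7 joins the aryl-bearing end to the hydrogen-bearing carbon. The N1-N3 double bond drops to a single bond, and the C5-C7 triple bond drops to a double bond. The product is a neutral ring of five atoms, with three nitrogens in a row and a new carbon-carbon double bond, and the formal charges on N3 and N8 are gone. Of this reaction's class 46 reactions are computed by us and summarised on a card (the numbers of one class's reactions, counted together); each is, as drawn, a 1,3-dipolar cycloaddition of an azimine to an alkyne; they all pair an azimine that bears methyl groups on its middle nitrogen and one end nitrogen and a group on the other, with a terminal alkyne; where a reaction has more than one path, the card counts the one that bonds the substituted carbon of the alkyne to the methyl-bearing end nitrogen of the dipole; they have 15 to 19 non-hydrogen atoms in all. The level is ωB97M-V/def2-TZVP//B3LYP-D3(BJ)/def2-SVP in the gas phase, the energies are electronic, and a barrier counts from the separated molecules. With 13.3 kcal/mol as their median, eight of ten of the card's barriers fall between 10.8 kcal/mol and 17.9 kcal/mol. With each member left out in turn, the median of the others misses its barrier by 2.4 kcal/mol on the mean and comes within two kcal/mol for 48% of them. The card's estimate for this reaction, made without it, comes to 13.3 kcal/mol. Calculated, this reaction's barrier is 15.1 kcal/mol. The range of eight in ten of the card's barriers has this one inside it. The estimate is 1.8 kcal/mol too low; this miss is smaller than the card's mean error, 2.4 kcal/mol. At the saddle point, the card has N1-C5 between 2.08 Å and 2.27 Å in eight of ten reactions and estimates 2.14 Å; calculated: 2.11 Å; the card has N8-C7 between 2.05 Å and 2.25 Å in eight of ten reactions and estimates 2.16 Å; calculated: 2.22 Å. To within 0.03 Å the estimate makes the two forming bonds equally long, whereas the calculation has N8-C7 as the longer.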